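Which groups sit at the reacting atoms? The nitrone `C[C:8]1=[N+:6]([O-:1])CCC1` has a five-membered ring, with a methyl group on C8 and O1 on N6. The alkyne `c1cc(C[C:3]#[CH:9])co1` ends in C9, which carries hydrogen, and C3 bears a methylene group that holds a 3-furyl ring. In `COC(=O)OC[C:3]#[CH:9]` the alkyne and the methylene group stay, and a methoxycarbonyloxy group replaces the 3-furyl ring. The nitrone is the same in both reactions. The change therefore stands one carbon away from C3, on no reacting atom.

Which bonds must form? The two reactions as drawn are `C[C:8]1=[N+:6]([O-:1])CCC1.c1cc(C[C:3]#[CH:9])co1>>C[C@@:8]12CCC[N:6]1[O:1][CH:9]=[C:3]2Cc1ccoc1` and `C[C:8]1=[N+:6]([O-:1])CCC1.COC(=O)OC[C:3]#[CH:9]>>COC(=O)OC[C:3]1=[CH:9][O:1][N:6]2CCC[C@:8]21C`. In each, C8-C3 forms and O1-C9 forms, and a new five-membered ring closes through C8, N6, O1, C9 and C3.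

What should the change do to the barrier? The forecaster reasoned that the influence would pass mainly by induction through the saturated methylene. It expected the methoxycarbonyloxy group to pull electron density out of that carbon. That pull should make C3 a better partner for C8. The 3-furyl ring was thought to leave the triple bond neither activated nor destabilised. The forecaster expected the methoxycarbonyloxy member to have the lower barrier. The forecaster judged that the intervening methylene would attenuate the effect and limit the gap.

Unless the sentence names something else, read every energy as electronic energy at ωB97M-V/def2-TZVP on geometries from B3LYP-D3(BJ)/def2-SVP in the gas phase and every barrier as measured from the separated molecules. The blind forecast that the methoxycarbonyloxy member would have the lower barrier holds: the barrier in electronic energy above the separated molecules at ωB97M-V/def2-TZVP//B3LYP-D3(BJ)/def2-SVP in the gas phase for the 3-furyl member, 13.7 kcal/mol, is higher than that for the methoxycarbonyloxy member, 10.7 kcal/mol. As for the size of the gap, the blind forecast of 1.2 kcal/mol for the gap by which the methoxycarbonyloxy member would lie below the other, both barriers taken in electronic energy above the separated molecules at ωB97M-V/def2-TZVP//B3LYP-D3(BJ)/def2-SVP in the gas phase, came out 1.8 kcal/mol too small, which counts as a hit. In the calculation, the barrier in electronic energy above the separated molecules at ωB97M-V/def2-TZVP//B3LYP-D3(BJ)/def2-SVP in the gas phase of the 3-furyl member lies 3.0 kcal/mol above that of the methoxycarbonyloxy member.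

What do the two transition states look like? Bond orders are Wiberg bond orders in the IAO basis and charges are IAO charges, at B3LYP-D3(BJ)/def2-SVP. The changed group hangs on the side of C3. The bond to ask about next is C8-C3: C8-C3 at the transition state of the 3-furyl member, 2.24 Å, is shorter than that bond at the transition state of the methoxycarbonyloxy member, 2.29 Å.

What of the other new bond? At O1-C9 and at the atoms of the nitrone, the two members are about the same in the O1-C9 distance, the charge on C8 and the charge on O1, all at the transition state.

Where does the charge on the alkyne carbons stand? The charge on C3 at the transition state of the methoxycarbonyloxy member, -0.16 e, is more negative than that at the transition state of the 3-furyl member, -0.12 e, and the charge on C9 at the transition state of the 3-furyl member, -0.16 e, is more negative than that at the transition state of the methoxycarbonyloxy member, -0.13 e.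

How evenly do the two new bonds come on? At the transition state of the 3-furyl member, O1-C9 and C8-C3 are about equally far along. Likewise, at the transition state of the methoxycarbonyloxy member, O1-C9 and C8-C3 are about equally far along. For the place of the saddle point on the path, the transition state is early in both members.

Where does the step end? The reaction energy in electronic energy between the separate, relaxed molecules of the two sides at ωB97M-V/def2-TZVP//B3LYP-D3(BJ)/def2-SVP in the gas phase for the 3-furyl member, -47.2 kcal/mol, is higher than that for the methoxycarbonyloxy member, -50.6 kcal/mol.

How far does the difference in barrier hang on the method? The barrier in electronic energy above the separated molecules at B3LYP-D3(BJ)/def2-SVP in the gas phase for the methoxycarbonyloxy member, 5.6 kcal/mol, is lower than that for the 3-furyl member, 8.9 kcal/mol.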